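In the step `C[N:2]1[C:6](=[O:8])[C:4](=[O:9])[CH:3]=[C:5]1c1ccc(-c2ncco2)cc1>>C/[N:2]=[C:5](\c1ccc(-c2ncco2)cc1)[CH:3]=[C:4]=[O:9].[C-:6]#[O+:8]`, a methyl group sits on the ring nitrogen N2, a phenyl group on C5, and a single hydrogen on C3. As drawn, from left to right, this step is a loss of carbon monoxide from a pyrrole-2,3-dione to an imidoylketene. The left side is one molecule, built on a five-membered ring of one nitrogen and four carbons. The phenyl group carries an oxazole ring at its para position, and the oxazole ring stands apart from the reacting atoms. Two carbonyl groups occupy neighbouring ring atoms: C6 carries O8 and C4 carries O9. C6 is joined to N2 and to C4, which gives it the place of an amide carbonyl carbon, while C4 is a ketone carbon. The ring double bond is C3-C5. The right side is two molecules: the open-chain imidoylketene `C/[N:2]=[C:5](/[CH:3]=[C:4]=[O:9])c1ccc(-c2ncco2)cc1` and carbon monoxide `[C-:6]#[O+:8]`. Two bonds break, N2-C6 and C6-C4, and these are the two ring bonds at C6. No new bond joins a pair of atoms that were apart on the left side. C6 and O8 make up the carbon monoxide, in which C6-O8 rises to a triple bond, with a formal negative charge on C6 and a formal positive charge on O8. In the open chain, N2-C5 rises to a double bond, the imine unit of the product. C3-C5 drops to a single bond. C4-C3 rises to a double bond, and the ketene unit spans C3, C4 and O9. Everything here is at B3LYP-D3(BJ)/def2-SVP in the gas phase, the geometries and harmonic frequencies too; throughout this class one molecule becomes two; the two reaction energies told here are taken between the separate, relaxed molecules of the two sides, as the product side's energy less the reactant side's; free energies are for ideal gases at 298.15 K, each species at 1 atm. This step's reaction energy: 41.9 kcal/mol in electronic energy, 25.2 kcal/mol in free energy; the correction is -16.7 kcal/mol. One molecule ends as two, so vibration has turned into free motion: the entropy term alone comes to -13.2 kcal/mol; beside the entropy term stands -3.5 kcal/mol of zero-point energy and thermal enthalpy. For the 8,144 computed steps of whatever class in which one molecule becomes two, the largest with 24 non-hydrogen atoms, around a median of -15.1 kcal/mol, four in five of the corrections lie from -17.1 kcal/mol to -13.3 kcal/mol; a step of an unknown class can go by this: take 15.1 kcal/mol off its electronic reaction energy, give or take 2.0 kcal/mol. That margin comes from the steps counted, most of which lose a small molecule, and does not hold for every class: many steps that split a molecule take off about 18 kcal/mol. Set apart as this class, 226 counted steps show a median correction of -16.5 kcal/mol, with -17.0 kcal/mol to -15.8 kcal/mol for four in five; this step lies inside that range. With the class known, take 16.5 kcal/mol off a further step's electronic reaction energy to get the one in free energy, with a margin of 0.7 kcal/mol (how far that range reaches from its median); neither margin says how accurate a reaction energy is at this level: each measures the spread of the correction. On this step, by the count of molecules alone, 41.9 kcal/mol less 15.1 kcal/mol gives 26.8 kcal/mol, 1.6 kcal/mol from the computed 25.2 kcal/mol: inside the count's margin of 2.0 kcal/mol. With the class's median instead, 41.9 kcal/mol less 16.5 kcal/mol makes 25.4 kcal/mol, 0.2 kcal/mol away from the computed 25.2 kcal/mol, inside the class's margin of 0.7 kcal/mol; here the class's rule comes nearer. With the geometries unchanged, a better level, ωB97M-V/def2-TZVP, gives this step an electronic reaction energy of +30.8 kcal/mol.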